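Take `c1(C)scc(n1)C#Cc1cnc([C:8]#[CH:4])cc1.C(c1ccc(cc1)F)[N:1]=[N+:3]=[N-:9]>>n1c(ccc(C#Cc2nc(C)sc2)c1)-[c:8]1[cH:4][n:1]([n:3][n:9]1)Cc1ccc(cc1)F`: C4-N1 and C8-N9 are the two bonds that have to be made, and no bond is drawn as broken. What do the reacting atoms carry? C4 is the terminal alkyne carbon and bears its hydrogen; C8 bears the pyridine ring, at the ring carbon next to the ring nitrogen. On the azide, N1 bears the methylene of the fluorobenzyl group, N3 is the central nitrogen and N9 the terminal one. The substrate also holds a second triple bond, toward the methylthiazole ring, and the drawn product keeps it. In the product C4, C8, N9, N3 and N1 stand in one ring. The reaction is a cycloaddition of an azide to a terminal alkyne that gives the 1,4-triazole. The source of both geometries and energies is OrbMol v2, a neural network potential. The potential was trained to match ωB97M-V/def2-TZVPD. A small network trained on related steps at the potential's target DFT level corrected geometries and energies alike.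

The structures leave several things open, and each has to be asked in turn. Do the two new bonds stand at equal length at the saddle point? C8-N9 in the transition structure, 2.24 Å, is longer than C4-N1, 2.07 Å. For comparison, the product has C4-N1 of length 1.34 Å at the path's product end and C8-N9 measuring 1.36 Å at the product end.

How high does this arrangement stand? On energies, gas-phase electronic energy is meant, counted from the two partners' complex. The climb comes out as a 24.6 kcal/mol barrier. And where does the step finish? The computation gives a -74.2 kcal/mol reaction energy between the path's two minima. One conformer and arrangement of the partners was followed, and a lower one may exist.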